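`COC(OC)[CH2:8][OH:9].C1C[C:5](=[O:7])C1>>COC(OC)[CH:8]=[O:9].C1C[CH:5]([OH:7])C1`

`COC[CH2:8][OH:9].C1C[C:5](=[O:7])C1>>COC[CH:8]=[O:9].C1C[CH:5]([OH:7])C1`

Each of the two reactions drawn here, read from left to right, is an uncatalysed transfer of two hydrogens from an alcohol to a carbonyl group.

Both reactions use the same ketone, cyclobutanone, a four-membered carbon ring. Its carbonyl carbon is C5, double-bonded to O7. The partner in each case is a primary alcohol: C8 bears the hydroxyl oxygen O9, which carries H9, and C8 also carries H8. The bond changes are the same in both. H8 goes over from C8 to C5: H8-C8 breaks and H8-C5 forms. H9 goes over from O9 to O7: O9-H9 breaks and H9-O7 forms. C8-O9 rises to a double bond, and C5-O7 drops to a single bond. The one change between the two reactions is the group on C8. In the dimethoxymethyl member that group is a carbon with one hydrogen and two methoxy groups; in the methoxymethyl member it is a methylene carbon with one methoxy group. In both, the group's carbon is bonded directly to C8, a reacting atom, and no bond inside the group changes. The ketone ends up as cyclobutanol in both, and the alcohol ends up as an aldehyde with C8 as its carbonyl carbon: dimethoxyacetaldehyde for the dimethoxymethyl member, methoxyacetaldehyde for the methoxymethyl member.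

A barrier means, for both members, the height above the separated molecules; no lower barrier is named where the two lie within 1.0 kcal/mol; the level B3LYP-D3(BJ)/def2-SVP and the gas phase hold for every barrier here; the geometries come from B3LYP-D3(BJ)/def2-SVP for both kinds of energy, the harmonic frequencies from the same level; to get the zero-point-corrected energy, the harmonic vibrations' zero-point energy is added to the electronic energy. For the dimethoxymethyl member the barrier in electronic energy is 24.2 kcal/mol, for the methoxymethyl member it is 23.0 kcal/mol; the gap is 1.2 kcal/mol, and the lower barrier is the methoxymethyl member's. The dimethoxymethyl member comes to a barrier of 21.7 kcal/mol in the zero-point-corrected energy, the methoxymethyl member to one of 20.5 kcal/mol: the methoxymethyl member has the lower one, by 1.2 kcal/mol. Between electronic energy and the zero-point-corrected energy the two barriers move by -2.5 kcal/mol (the dimethoxymethyl member) and -2.5 kcal/mol (the methoxymethyl member); the gap, the methoxymethyl member's barrier less the dimethoxymethyl member's, stays at -1.2 kcal/mol: no move, to the tenth. Taking the counted pairs of the class together, 250 pairs of 226 reactions, a barrier's move has a median size of 2.5 kcal/mol, a gap's move one of 0.2 kcal/mol, and eight of ten gaps move by no more than 0.3 kcal/mol; the order that is called in electronic energy, in 136 pairs, stands in the zero-point-corrected energy in 118, is turned round in none and is too close to call in 18; this pair is one of those counted. With a further pair of the class in view, the gap in electronic energy stands for the gap in the zero-point-corrected energy, give or take 0.3 kcal/mol in eight cases of ten; the barriers themselves move at least twice as far: 2.5 kcal/mol in the median against 0.2 kcal/mol; how true the harmonic treatment is lies outside these numbers. For this pair the gap's move is 0.0 kcal/mol: within the 0.3 kcal/mol of eight in ten; the methoxymethyl member has the lower barrier in electronic energy and in the zero-point-corrected energy alike: the order holds.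

How often such an estimate holds was counted on some computed cases of the class; for further cases it may hold less often.

On the same geometries the more reliable ωB97M-V/def2-TZVP gives electronic barriers of 32.8 kcal/mol for the dimethoxymethyl member and 31.8 kcal/mol for the methoxymethyl member.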